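The bonds to be made and broken are read off `[CH:3]#[N+:4][S-:8].COC(=O)[C:2]#[C:9]C(F)(F)F>>COC(=O)[c:2]1[s:8][n:4][cH:3][c:9]1C(F)(F)F`: C3-C9 and S8-C2 form, while C3-N4 and C9-C2 give up part of their triple bonds. As drawn, from left to right, this step is a 1,3-dipolar cycloaddition of a nitrile sulfide to an alkyne. The nitrile sulfide is a chain of three heavy atoms. C3 is its carbon end and bears one hydrogen; a triple bond joins C3 to N4, which carries the formal positive charge; S8, at the other end, carries the formal negative charge and has no further substituent. The alkyne is an internal one, with a triple bond between C2 and C9 and no hydrogen on either carbon. C2 bears the methyl ester group, attached through its carbonyl carbon. C9 bears the trifluoromethyl group. The two ends of the chain, C3 and S8, are the atoms that take up new partners: C3 bonds to C9, the carbon with the trifluoromethyl group, and S8 bonds to C2, the carbon with the ester group. N4 forms no new bond and stays between C3 and S8. In the same step C3-N4 drops to a double bond and C9-C2 drops to a double bond, as a Kekulé drawing of the product has them. The product carries no formal charges. What is new in it is a five-membered ring of S8, N4, C3, C9 and C2, in which C3 keeps its hydrogen and the ester and trifluoromethyl groups stand on the neighbouring ring carbons C2 and C9. Geometries from B3LYP-D3(BJ)/def2-SVP; on them electronic energies in the gas phase, barriers from the complex of the two partners. From the separated molecules this step's barrier at B3LYP-D3(BJ)/def2-SVP reads 1.5 kcal/mol; they first bind to a complex 6.9 kcal/mol below them, and from that complex the barriers here are counted. One caution: in a basis of this size each partner borrows the other's basis functions once the two are close, which lowers the complex and the transition state by a few kcal/mol against the separated molecules (basis-set superposition). This step's barrier is 8.4 kcal/mol at B3LYP-D3(BJ)/def2-SVP and 9.6 kcal/mol at ωB97M-V/def2-TZVP: it moves by +1.2 kcal/mol. The class's own record, 363 steps computed alike: a median move of +2.1 kcal/mol, eight of ten from +0.8 kcal/mol to +3.1 kcal/mol: this step lies inside that span. The barrier at B3LYP-D3(BJ)/def2-SVP with the class's median added came within 1.3 kcal/mol of the barrier at ωB97M-V/def2-TZVP in eight of ten or more of these steps: allow for as much on a next step of the class. For this step too the sum came within the allowance: 10.5 kcal/mol, 0.9 kcal/mol from its barrier at ωB97M-V/def2-TZVP; taken as it is, the barrier at B3LYP-D3(BJ)/def2-SVP misses that at ωB97M-V/def2-TZVP by 1.2 kcal/mol; this step is itself among the 363 steps counted.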